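`C1CC1[C:9]#[N+:1][O-:4].COC(=O)[C:6]#[N:8]`

Five atoms make up the ring in which the bonds change: C9, N1, O4, C6 and N8. Reaction as drawn: `C1CC1[C:9]#[N+:1][O-:4].COC(=O)[C:6]#[N:8]>>COC(=O)[c:6]1[o:4][n:1][c:9](C2CC2)[n:8]1`. As drawn, from left to right, this step is a 1,3-dipolar cycloaddition of a nitrile oxide to a cyano group.

Going through the structures for later. One partner is `[O-:4][N+:1]#[C:9]C1CC1`, which carries a cyclopropyl group. That group stands on C9. C9 is triply bonded to N1, and N1, with a formal plus charge, carries O4, with a formal minus charge. The other partner is `COC(=O)[C:6]#[N:8]`. Its ester group stands on C6, and C6 is triply bonded to N8.

The product is `COC(=O)[c:6]1[n:8][c:9](C2CC2)[n:1][o:4]1`. Walking round its ring gives O4, N1, C9, N8, C6 and back to O4. The cyclopropyl group is still on C9, and the ester group is still on C6. So the ring is built from a three-atom chain of one partner, C9, N1 and O4, and a two-atom pair of the other, C6 and N8. Two bonds form: C9-N8 and O4-C6. On the left of the arrow, C9 and N8 stand in different molecules, and so do O4 and C6.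

The things to track along the path are therefore those two distances, their bond orders and the energy. Conventions for these notes: what follows is electronic energy at B3LYP-D3(BJ)/def2-SVP in the gas phase, with each barrier counted from the complex of the two partners, wherever nothing else is named. Also, charges are IAO charges and bond orders are Wiberg bond orders in the IAO basis.

Look at C9 with N8, and O4 with C6. 3% of the way along the stretch of the path in which the bonds change, the electronic energy at B3LYP-D3(BJ)/def2-SVP in the gas phase lies 9.0 kcal/mol above the complex of the two partners; C9-N8 measures 2.38 Å (bond order 0.07), O4-C6 measures 2.47 Å (0.07).

Now to the saddle point. Where does the transition state lie? The transition state comes at 34% of the stretch of the path in which the bonds change. How high does the barrier stand? The climb comes out as a 16.3 kcal/mol barrier above the complex of the two partners, in electronic energy at B3LYP-D3(BJ)/def2-SVP in the gas phase. Beside it stands a 17.9 kcal/mol barrier above the complex of the two partners, in electronic energy at ωB97M-V/def2-TZVP//B3LYP-D3(BJ)/def2-SVP in the gas phase. Is this transition state early or late? Early or late is judged here by the bond orders: on average the two forming bonds have come 24% of their way at the transition state (early under 40%, late over 60%), which makes it early; the place on the way, in per cent of the stretch, is a second measure. The path runs in one stage.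

Back to the two bonds that close the ring. What do C9-N8 and O4-C6 measure towards the close of the stretch? 97% of the way along the stretch of the path in which the bonds change, the electronic energy at B3LYP-D3(BJ)/def2-SVP in the gas phase lies 38.2 kcal/mol below the complex of the two partners; C9-N8 measures 1.42 Å (bond order 1.15), O4-C6 measures 1.45 Å (1.05). Note that the point at 97% of that stretch is not the path's end: its energy stands 11.4 kcal/mol above the minimum at the product end of the path. The step has a -49.6 kcal/mol reaction energy between the minima at the two ends of the path, in electronic energy at B3LYP-D3(BJ)/def2-SVP in the gas phase.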